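Start with the bonds: in `N#CC[N:7]=[N+:5]=[N-:2].CC[C:1]#[C:9]C>>CC[c:1]1[n:7](CC#N)[n:5][n:2][c:9]1C` you have to make N7-C1 and N2-C9, and no bond breaks. As drawn, from left to right, this step is a 1,3-dipolar cycloaddition of an azide to an alkyne. What are the two molecules? The azide `N#CC[N:7]=[N+:5]=[N-:2]` is a chain of three nitrogens, N7, N5 and N2, with the formal plus charge on the central N5 and the formal minus charge on the terminal N2. Its other end, N7, carries a methylene group, and that methylene carries a cyano group. And the alkyne? It is `C[C:9]#[C:1]CC`, with a triple bond between C1 and C9. C1 bears an ethyl group and C9 a methyl group, which gives the triple bond two different ends. Which end of the azide goes to which carbon? As drawn, N7 goes to the ethyl-bearing C1, and N2 goes to the methyl-bearing C9. What do you get? You get `CCc1c(C)nnn1CC#N`: a new five-membered ring of three nitrogens and two carbons, and the formal charges are gone. The geometries come from B3LYP-D3(BJ)/def2-SVP; the barriers, electronic energies in the gas phase, count from the complex of the two partners. 19.2 kcal/mol at B3LYP-D3(BJ)/def2-SVP, 23.2 kcal/mol at ωB97M-V/def2-TZVP: this step's barrier moves by +4.0 kcal/mol between the two. In its class 93 steps are computed alike, median move +3.9 kcal/mol; eight of ten of those steps lie between +3.0 kcal/mol and +5.0 kcal/mol: this step lies inside that span. In eight of ten or more of these steps the class's median, added to the barrier at B3LYP-D3(BJ)/def2-SVP, gave the barrier at ωB97M-V/def2-TZVP to within 1.1 kcal/mol: on a next step of the class computed alike allow for that much. Taken as it is, this step's barrier at B3LYP-D3(BJ)/def2-SVP misses the one at ωB97M-V/def2-TZVP by 4.0 kcal/mol; the median puts the sum at 23.1 kcal/mol, a distance of 0.1 kcal/mol: within the allowance. This step belongs to the 93 steps counted.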